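In the diene `F/[CH:2]=[CH:8]/[CH:7]=[CH2:5]` a fluorine atom sits on the terminal carbon C2, while the other terminus, C5, is an unsubstituted methylene end. In the alkene `CO/[CH:3]=[CH:4]/C#N` the methoxy group is attached to C3 and the cyano group to C4. The product `CO[C@H:3]1[CH2:5][CH:7]=[CH:8][C@@H:2](F)[C@@H:4]1C#N` contains a six-membered carbocycle in which C3 is joined to C5 and C4 to C2, so the carbon with the cyano group ends up next to the carbon with the fluorine atom, and the carbon with the methoxy group next to the former methylene end.

Two bonds form: C5-C3 and C2-C4 are the new bonds. C5-C7, C8-C2 and C3-C4 each drop to a single bond, and C7-C8 rises to a double bond. At the saddle point the reacting atoms make up a ring of six atoms, and the approach is exo. The saddle point and the minima on both sides of it were optimised at B3LYP-D3(BJ)/def2-SVP in the gas phase; every other level enters as a single point on those geometries.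

How high is the barrier of this step, and how does the number depend on the level at which the energy is evaluated? A convention is needed here: unless something else is named, an energy here is an electronic energy at B3LYP-D3(BJ)/def2-SVP in the gas phase, and a barrier is counted from the separated molecules.

The shifts come before the barriers themselves. For the M06-2X level the calculation finds that, in electronic energy in the gas phase, the change from B3LYP-D3(BJ)/def2-SVP to M06-2X/def2-TZVP//B3LYP-D3(BJ)/def2-SVP raises the barrier, counted from the separated molecules, by 4.9 kcal/mol. For the ωB97X-D level, in electronic energy in the gas phase, the change from B3LYP-D3(BJ)/def2-SVP to ωB97X-D/def2-SVP//B3LYP-D3(BJ)/def2-SVP raises the barrier, counted from the separated molecules, by 3.4 kcal/mol.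

What, then, are the barriers in the same order of levels? The geometry's own level yields a 19.7 kcal/mol barrier in electronic energy above the separated molecules at B3LYP-D3(BJ)/def2-SVP in the gas phase. The single points on the same structures give a 24.6 kcal/mol barrier in electronic energy above the separated molecules at M06-2X/def2-TZVP//B3LYP-D3(BJ)/def2-SVP in the gas phase. The remaining level has a 23.1 kcal/mol barrier in electronic energy above the separated molecules at ωB97X-D/def2-SVP//B3LYP-D3(BJ)/def2-SVP in the gas phase.

What does ring closure release at each of these levels? Computed for reactants and product, the energy change is a -36.1 kcal/mol reaction energy in electronic energy between the separate, relaxed molecules of the two sides at B3LYP-D3(BJ)/def2-SVP in the gas phase. Next stands a -37.2 kcal/mol reaction energy in electronic energy between the separate, relaxed molecules of the two sides at M06-2X/def2-TZVP//B3LYP-D3(BJ)/def2-SVP in the gas phase. The series closes with a -43.5 kcal/mol reaction energy in electronic energy between the separate, relaxed molecules of the two sides at ωB97X-D/def2-SVP//B3LYP-D3(BJ)/def2-SVP in the gas phase.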